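How high is the barrier to rotation in each of these amides? The answer begins with the drawings. The first is `COc1ccc[c:3]2c1n(CC1CCCCC1)c[c:5]2[C:6]([N:4]1[CH2:1][C@H]2CCCN2C[CH2:2]1)=[O:7]`, compound P. Its carbonyl carbon C6 carries O7, the ring nitrogen N4 and C5, an aromatic carbon of an indole whose ring nitrogen bears a cyclohexylmethyl group. N4 sits in a piperazine ring fused to a pyrrolidine ring, and its ring neighbours C1 and C2 are both methylene carbons. The second is `COc1ccc(-c2cc(OC)c3c(c2)[CH2:13][N:10]([C:12]([CH2:8]C(F)(F)F)=[O:9])[CH2:11]CO3)cc1Cl`, compound Q. Here the carbonyl carbon C12 carries O9, the ring nitrogen N10 and C8, a methylene carbon bearing a trifluoromethyl group. N10 sits in an oxazepine ring fused to a benzene ring. Its neighbour C13 is a methylene carbon bonded to that benzene ring, while its neighbour C11 is a methylene carbon leading on to a further methylene and the ring oxygen.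

The moving parts are alike in one respect: a carbonyl carbon is bonded to a ring nitrogen flanked by methylene carbons. They differ in the third group on the carbonyl carbon, which is aromatic in compound P and an open-chain methylene in compound Q, and in the ring around the nitrogen. In each the step is a rotation about the bond from carbon to nitrogen of a tertiary amide. The atoms to follow are those flanking the axis. The energies and geometries were obtained with a neural network potential, OrbMol v2.

Compound P comes first. The side of O7 of compound P is held by C1 in the starting form and by C2 in the final form. The torsion O7-C6-N4-C2 of compound P goes from about 145° in the starting form to 60° at the top of the barrier and to about 5° in the final form. The dihedral angle O7-C6-N4-C1 of compound P moves from about -5° through -61° at the top of the barrier to about -145°. The scale is gas-phase electronic energy, from the starting form. The rotation requires a climb of 7.9 kcal/mol to the saddle point for compound P. A single starting conformer stands behind each barrier. End minus start of compound P is 0.0 kcal/mol, too little to call one the lower. The geometry can now be read outward from the axis. At the top of the barrier C6-N4 of compound P comes to 1.45 Å; it is 1.38 Å in the starting form and 1.38 Å in the final form. In the starting form the sum of the three bond angles at N4 of compound P is 354°, at the top of the barrier about 330°, in the final form 353°. At the top of the barrier C1 and C2 of compound P straddle the carbonyl plane and lean toward O7. C6-O7 of compound P moves from 1.22 Å through 1.21 Å at the top of the barrier to 1.22 Å. At the top of the barrier C6-C5 of compound P comes to 1.45 Å; it is 1.48 Å in the starting form and 1.48 Å in the final form. C5-C6 of compound P turns as well on the way. The twist about C5-C6 (zero when flat) of compound P reads about 0° at the top of the barrier, against about 30° in the starting form and about 30° in the final form.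

Compound Q follows the same outline. In the starting form C11 of compound Q stands on the side of O9, and in the final form C13 does. The rotation passes through a saddle point 17.8 kcal/mol above the start for compound Q. End minus start of compound Q comes to 0.3 kcal/mol, and the two count as level. C12-N10 of compound Q reads 1.43 Å at the top of the barrier, against 1.36 Å in the starting form and 1.36 Å in the final form. The group joined through C12-C8 of compound Q turns as well. The potential approximates ωB97M-V in def2-TZVPD. Both barriers come from the same calculation scheme, and they can be set side by side. From compound P to compound Q the barrier goes up by 9.9 kcal/mol. The drawings return at this point, with an indole carbon on C6 and a methylene carbon on C12, and with unlike rings around N4 and N10. These are different molecules, so a gap in barrier need not come from the axis alone. The path itself needs a caveat too. Each molecule has one computed transition state here, and more may exist.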